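Take the reaction as drawn, `C/[N+:5]([CH2-:8])=[CH:3]/[C:9](C)=O.N#CC[CH:7]=[CH2:6]>>C[N:5]1[CH2:8][CH2:6][C@@H:7](CC#N)[C@@H:3]1[C:9](C)=O`, and look at what sits on the reacting atoms. C3 carries an acetyl group through C9, and C8 is a bare methylene end. N5 stands between them and bears a methyl group. On the other partner C6 is a bare methylene end of the double bond, and C7 carries a cyanomethyl group. The bonds C3-C7 and C8-C6 form, and C7-C6 and C3-N5 drop to single bonds. The product is a five-membered ring holding one nitrogen, with the acetyl group and the cyanomethyl group on neighbouring ring carbons.

The step drawn here, read from left to right, is a 1,3-dipolar cycloaddition of an azomethine ylide to an alkene.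

The forecaster reasoned that the acetyl group would take charge from the dipole and leave it less eager to attack an alkene. It judged the alkene to be essentially unactivated because the cyano group stood one methylene away from the double bond. The forecaster argued that two new carbon-carbon sigma bonds would outweigh the lost pi bond and the lost ylide. It expected the lost acetyl conjugation to trim the energy released, but it still expected a clear release of energy.

Barriers are counted from the separated molecules; unless something else is named they are given in electronic energy, in the gas phase, at ωB97M-V/def2-TZVP//B3LYP-D3(BJ)/def2-SVP. The calculation finds a barrier of 3.6 kcal/mol in electronic energy above the separated molecules at ωB97M-V/def2-TZVP//B3LYP-D3(BJ)/def2-SVP in the gas phase. The blind forecast of 15.0 kcal/mol for the barrier in electronic energy above the separated molecules at ωB97M-V/def2-TZVP//B3LYP-D3(BJ)/def2-SVP in the gas phase came out 11.4 kcal/mol too high.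

That is the bare electronic figure, and other kinds of energy can be quoted for the same saddle point. Zero-point energy is the vibrational energy that a molecule keeps even at absolute zero. Next comes a barrier of 5.2 kcal/mol in electronic energy with zero-point energy above the separated molecules at ωB97M-V/def2-TZVP//B3LYP-D3(BJ)/def2-SVP in the gas phase. The step then shows a barrier of 4.7 kcal/mol in enthalpy above the separated molecules at ωB97M-V/def2-TZVP//B3LYP-D3(BJ)/def2-SVP in the gas phase. The next kind brings a barrier of 17.9 kcal/mol in free energy (harmonic, 1 atm) above the separated molecules at ωB97M-V/def2-TZVP//B3LYP-D3(BJ)/def2-SVP in the gas phase. Treating the low modes differently brings a barrier of 18.8 kcal/mol in free energy (low modes after Grimme, 1 atm) above the separated molecules at ωB97M-V/def2-TZVP//B3LYP-D3(BJ)/def2-SVP in the gas phase. A change of standard state leaves a barrier of 16.0 kcal/mol in free energy (harmonic, 1 M) above the separated molecules at ωB97M-V/def2-TZVP//B3LYP-D3(BJ)/def2-SVP in the gas phase. The same change, with the low modes treated as before, leaves a barrier of 16.9 kcal/mol in free energy (low modes after Grimme, 1 M) above the separated molecules at ωB97M-V/def2-TZVP//B3LYP-D3(BJ)/def2-SVP in the gas phase.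

So far the two molecules have started far apart. The count has a second possible start, with the two partners already resting against each other. From there the step has a barrier of 11.8 kcal/mol in electronic energy above the complex of the two partners at ωB97M-V/def2-TZVP//B3LYP-D3(BJ)/def2-SVP in the gas phase. The same start also offers a barrier of 13.5 kcal/mol in free energy (low modes after Grimme, 1 atm) above the complex of the two partners at ωB97M-V/def2-TZVP//B3LYP-D3(BJ)/def2-SVP in the gas phase. Counted from the complex of the two partners the barrier in electronic energy at B3LYP-D3(BJ)/def2-SVP in the gas phase is 10.1 kcal/mol higher than counted from the separated molecules. Keep basis-set superposition in mind: with a double-zeta basis, partners that sit close use each other's basis functions, so the complex and the saddle point both come out a few kcal/mol too low relative to the separated molecules.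

The path ends at the pyrrolidine ring. Its end point comes with a reaction energy in electronic energy between the minima at the two ends of the path at ωB97M-V/def2-TZVP//B3LYP-D3(BJ)/def2-SVP in the gas phase that comes to -44.6 kcal/mol. Beside that stands a reaction energy in electronic energy between the minima at the two ends of the path at B3LYP-D3(BJ)/def2-SVP in the gas phase that comes to -37.0 kcal/mol. The last figure for the step is a reaction energy in electronic energy between the separate, relaxed molecules of the two sides at ωB97M-V/def2-TZVP//B3LYP-D3(BJ)/def2-SVP in the gas phase that comes to -59.2 kcal/mol. The blind forecast of -42.0 kcal/mol for the reaction energy in electronic energy between the separate, relaxed molecules of the two sides at ωB97M-V/def2-TZVP//B3LYP-D3(BJ)/def2-SVP in the gas phase came out 17.2 kcal/mol too high.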